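Let us begin with what stands on the board. The diene is `Cl[C:5]([CH:1]=[CH2:7])=[CH2:4]`: a chlorine sits on C5, C5 carries the methylene end C4 by a double bond, and C1 joins C5 to the other methylene end, C7. Its partner is the aldehyde `Clc1ccccc1[CH:2]=[O:9]`, where the carbonyl carbon C2 holds O9 and a benzene ring with a chlorine on the neighbouring ring position.

Each molecule brings two reacting ends: C4 and C7 on one side, C2 and O9 on the other. There are two ways to join them. We write one way out in full: `Cl[C:5]([CH:1]=[CH2:7])=[CH2:4].Clc1ccccc1[CH:2]=[O:9]>>Clc1ccccc1[C@H:2]1[CH2:4][C:5](Cl)=[CH:1][CH2:7][O:9]1`. On this exo meta path C4-C2 forms and C7-O9 forms, giving `Cl[C:5]1=[CH:1][CH2:7][O:9][C@@H:2](c2ccccc2Cl)[CH2:4]1`. On the exo para path C7-C2 forms and C4-O9 forms, giving `Cl[C:5]1=[CH:1][CH2:7][C@@H:2](c2ccccc2Cl)[O:9][CH2:4]1`. Each pairing comes as exo and as endo. That gives us four paths: exo meta, endo meta, exo para and endo para. At the transition state the reacting atoms form a ring of six atoms on every path. Whatever the pairing, C5-C1 rises to a double bond, and C4-C5, C1-C7 and C2-O9 drop to single bonds.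

What should we look for before any calculation? The forecaster reasoned that the chlorine on C5 would build nucleophilic character at the neighbouring end, C4. It reasoned that C2 would be the electrophilic end of the aldehyde. The forecaster argued that joining those two ends should be the best pairing, and that the meta paths would gain from it. The forecaster thought that the para pairing would put the poorer nucleophile C7 on C2 and should cost energy in both arrangements. The forecaster reasoned that the aryl ring would offer no useful overlap with the diene. It expected the exo arrangement to lie somewhat lower within each pairing. The forecaster expected that the barriers would rise from the exo meta path through the endo meta and exo para paths to the endo para path.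

Unless something else is named, an energy here is an electronic energy at ωB97M-V/def2-TZVP on geometries from B3LYP-D3(BJ)/def2-SVP in the gas phase and a barrier is counted from the separated molecules.

The blind forecast that the barriers would rise in the order the exo meta path, the endo meta path, the exo para path and the endo para path does not hold: in rising order of the barrier in electronic energy above the separated molecules at ωB97M-V/def2-TZVP//B3LYP-D3(BJ)/def2-SVP in the gas phase: the endo meta path, 21.3 kcal/mol; the exo meta path, 24.2 kcal/mol, and the endo para path, 24.5 kcal/mol, about the same; the exo para path, 26.7 kcal/mol.

Now we walk to each saddle point and look at the forming bonds. By bond order is meant the Wiberg bond order in the IAO basis, at B3LYP-D3(BJ)/def2-SVP. On the exo meta path the saddle point shows 2.11 Å for C4-C2 and 1.96 Å for C7-O9 at the transition state of the exo meta path, and the calculation assigns it a synchronicity of 0.95 at the transition state of the exo meta path. The two forming bonds have made 43% of their change in bond order on average at the transition state of the exo meta path. Keeping the pairing and switching to endo, the optimised structure has 2.08 Å for C4-C2 and 1.96 Å for C7-O9 at the transition state of the endo meta path, and with it a synchronicity of 0.95 at the transition state of the endo meta path. The two forming bonds have made 44% of their change in bond order on average at the transition state of the endo meta path.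

For the para pairing we turn to the other two bonds. The endo para saddle point has 2.09 Å for C7-C2 and 1.94 Å for C4-O9 at the transition state of the endo para path, and with it a synchronicity of 0.99 at the transition state of the endo para path. The two forming bonds have made 44% of their change in bond order on average at the transition state of the endo para path. The exo para saddle point has 2.14 Å for C7-C2 and 1.93 Å for C4-O9 at the transition state of the exo para path, and with it a synchronicity of 0.98 at the transition state of the exo para path. The two forming bonds have made 43% of their change in bond order on average at the transition state of the exo para path.

Now we hold the two meta paths side by side. The endo meta path is favoured over the exo meta path, of the paths computed, and the barrier in electronic energy above the separated molecules at ωB97M-V/def2-TZVP//B3LYP-D3(BJ)/def2-SVP in the gas phase of the endo meta path lies 2.9 kcal/mol below that of the exo meta path. Beside the endo para path, the barrier in electronic energy above the separated molecules at ωB97M-V/def2-TZVP//B3LYP-D3(BJ)/def2-SVP in the gas phase of the endo meta path lies 3.2 kcal/mol below that of the endo para path. Beside the exo para path, the barrier in electronic energy above the separated molecules at ωB97M-V/def2-TZVP//B3LYP-D3(BJ)/def2-SVP in the gas phase of the endo meta path lies 5.4 kcal/mol below that of the exo para path.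

Where on the path do these saddle points stand? The transition state is central in all four paths. And how do the two new bonds compare on the para paths? At the transition state of the endo para path, C7-C2 and C4-O9 are about equally far along, and at the transition state of the exo para path, C4-O9 and C7-C2 are about equally far along.

Past the saddle points lie the products. In rising order of the reaction energy in electronic energy between the separate, relaxed molecules of the two sides at ωB97M-V/def2-TZVP//B3LYP-D3(BJ)/def2-SVP in the gas phase: the endo meta path, -27.6 kcal/mol, and the exo meta path, -27.6 kcal/mol, and the endo para path, -27.2 kcal/mol, and the exo para path, -27.2 kcal/mol, about the same.

We close with the second set of barriers in the calculation. The endo meta path has a 15.8 kcal/mol barrier in electronic energy above the separated molecules at B3LYP-D3(BJ)/def2-SVP in the gas phase on the endo meta path. The exo meta path has an 18.9 kcal/mol barrier in electronic energy above the separated molecules at B3LYP-D3(BJ)/def2-SVP in the gas phase on the exo meta path. The endo para path has an 18.9 kcal/mol barrier in electronic energy above the separated molecules at B3LYP-D3(BJ)/def2-SVP in the gas phase on the endo para path. The exo para path has a 21.3 kcal/mol barrier in electronic energy above the separated molecules at B3LYP-D3(BJ)/def2-SVP in the gas phase on the exo para path.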